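Both starting materials are six-membered rings that hold an ester group and a ring double bond. In `CCC[C:1]1=[C:7](C(F)(F)F)[CH2:6][O:8][C:2](=O)[CH2:4]1` that double bond joins C7, which carries a trifluoromethyl group, to C1, which carries a propyl chain. In `N#CC[C:1]1=[C:7](C(F)(F)F)[CH2:6][O:8][C:2](=O)[CH2:4]1` a cyanomethyl group takes the place of the propyl chain on C1, and everything else stays as drawn. Carbon dioxide leaves the ring: C4-C2 breaks and C6-O8 breaks, C4-C1 rises to a double bond, C7-C6 rises to a double bond, C2-O8 rises to a double bond, and C1-C7 drops to a single bond. The other product is a diene, `[CH2:4]=[C:1](CCC)[C:7](=[CH2:6])C(F)(F)F` for the propyl member and `[CH2:4]=[C:1](CC#N)[C:7](=[CH2:6])C(F)(F)F` for the cyanomethyl member. The varied group stands on C1, and C1 is bonded to C4, the carbon that loses C2.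

The forecaster reasoned that either group would act on the ring only through a saturated methylene. It argued that a mildly donating propyl chain should stabilise the developing diene slightly better than a mildly withdrawing cyanomethyl group. It reasoned that these inductive effects would be weak and that little charge would build up. The forecaster expected the two barriers to be about the same, with the propyl member very slightly lower.

On the energies, barriers are counted from the reactant at its lowest located minimum; unless something else is named they are given in electronic energy, in the gas phase, at ωB97M-V/def2-TZVP//B3LYP-D3(BJ)/def2-SVP. The blind forecast that the two barriers would come out about the same does not hold: the barrier in electronic energy above the reactant at its lowest located minimum at ωB97M-V/def2-TZVP//B3LYP-D3(BJ)/def2-SVP in the gas phase for the propyl member, 44.0 kcal/mol, is lower than that for the cyanomethyl member, 45.6 kcal/mol. In the calculation, the barrier in electronic energy above the reactant at its lowest located minimum at ωB97M-V/def2-TZVP//B3LYP-D3(BJ)/def2-SVP in the gas phase of the propyl member lies 1.6 kcal/mol below that of the cyanomethyl member. The blind forecast of 0.5 kcal/mol for the gap between the two barriers in electronic energy above the reactant at its lowest located minimum at ωB97M-V/def2-TZVP//B3LYP-D3(BJ)/def2-SVP in the gas phase came out 1.1 kcal/mol too small.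

The bond to ask about now is C4-C2, on the carbon beside C1. In the optimised structures, C4-C2 at the transition state of the cyanomethyl member, 1.83 Å, is longer than that bond at the transition state of the propyl member, 1.79 Å. The other bond that breaks is C6-O8, on the far side of C7. For that bond the calculation finds that C6-O8 at the transition state of the cyanomethyl member, 2.09 Å, is shorter than that bond at the transition state of the propyl member, 2.15 Å.

For how far each bond has come, bond orders are Wiberg bond orders in the IAO basis, at B3LYP-D3(BJ)/def2-SVP. C6-O8 is further along than C4-C2 at the transition state of the propyl member, and C6-O8 is further along than C4-C2 at the transition state of the cyanomethyl member. The two members are about the same in the share of its change in bond order that C4-C2 has made and the share of its change in bond order that C6-O8 has made, all at the transition state. On the place of the saddle point along the path, the transition state is central in both members.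

The step ends with the diene and carbon dioxide apart. The reaction energy in electronic energy between the separate, relaxed molecules of the two sides at ωB97M-V/def2-TZVP//B3LYP-D3(BJ)/def2-SVP in the gas phase for the cyanomethyl member, 0.3 kcal/mol, is lower than that for the propyl member, 3.1 kcal/mol.

And the C6-O8 distance at the transition state, does it go with the barrier in this pair?

In this pair the lower barrier in electronic energy above the reactant at its lowest located minimum at ωB97M-V/def2-TZVP//B3LYP-D3(BJ)/def2-SVP in the gas phase goes with the longer C6-O8 distance at the transition state.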